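`C[c:5]1c(=O)o[cH:2][cH:3][cH:6]1.OC[C:7]#[CH:1]>>C[C@@:5]12C(=O)O[C@@H:2]([CH:3]=[CH:6]1)[C:7](CO)=[CH:1]2`

`O=c1o[cH:2][cH:3][cH:6][c:5]1C(F)(F)F.OC[C:7]#[CH:1]>>O=C1O[C@H:2]2[CH:3]=[CH:6][C@:5]1(C(F)(F)F)[CH:1]=[C:7]2CO`

Each of the two reactions drawn here, read from left to right, is a Diels-Alder reaction of a 2-pyrone with an alkyne.

The single change between the two structures is the group on C5: a methyl group in the methyl member, a trifluoromethyl group in the trifluoromethyl member. All other atoms of the drawings are shared. The pyrone is a six-membered cyclic ester whose ring runs through C5, the carbonyl carbon, the ring oxygen, C2, C3 and C6. Its diene extends from C5 through C6 and C3 to C2. The partner in both members is propargyl alcohol, with a terminal C1 that carries hydrogen and an internal C7 that carries the hydroxymethyl group. Two bonds form, C5-C1 and C2-C7, and no bond breaks as drawn. C5-C6 drops to a single bond, C3-C2 drops to a single bond, and C6-C3 rises to a double bond. C1-C7 is a triple bond in the alkyne and a double bond in the product. The varied group stands directly on a reacting atom: C5 gains the new bond to C1 and is also bonded to the carbonyl carbon. Each product is a bridged bicycle with C5 and C2 as bridgeheads, joined by three bridges of two atoms each: the ester unit, the pair C6 and C3, and the pair C1 and C7. In it, C5 bears the varied group and C7 the hydroxymethyl group.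

The numbers compared are electronic energies in the gas phase; for either member a barrier is the height above the separated molecules; at 1.0 kcal/mol or less a gap counts as too close to call; the energies at both levels rest on the geometries optimised at B3LYP-D3(BJ)/def2-SVP.

At B3LYP/def2-SVP the calculation gives 26.8 kcal/mol for the methyl member and 24.3 kcal/mol for the trifluoromethyl member; between the two lies a gap of 2.5 kcal/mol, the trifluoromethyl member being the lower.

At B3LYP-D3(BJ)/def2-SVP one finds a barrier of 17.9 kcal/mol for the methyl member and of 15.0 kcal/mol for the trifluoromethyl member; the gap is 2.9 kcal/mol, and the lower barrier is the trifluoromethyl member's.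

The methyl member's barrier moves by -8.9 kcal/mol from B3LYP/def2-SVP to B3LYP-D3(BJ)/def2-SVP, the trifluoromethyl member's by -9.3 kcal/mol; the trifluoromethyl member's barrier less the methyl member's makes a gap of -2.5 kcal/mol before the change and of -2.9 kcal/mol after, a move of 0.4 kcal/mol.

Over 533 counted pairs, made of 315 reactions of this class, 9.3 kcal/mol is the median size of a barrier's move and 0.9 kcal/mol that of a gap's; eight of ten gaps move by 2.0 kcal/mol or less; counted over the 329 pairs whose gap is called at B3LYP/def2-SVP: the same order at B3LYP-D3(BJ)/def2-SVP in 238, the other order in 6, too close to call in 85; this pair is one of those counted.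

When a further pair of the class is taken up, the estimate of the gap at B3LYP-D3(BJ)/def2-SVP is the gap at B3LYP/def2-SVP, to within 2.0 kcal/mol in eight cases of ten; a single barrier is another matter: its median move, 9.3 kcal/mol, is at least twice the gap's, 0.9 kcal/mol; the 2.0 kcal/mol comes from the spread of the gaps' moves and says nothing of the error of either level.

This pair's gap moves by 0.4 kcal/mol, within the allowance of 2.0 kcal/mol; the order of the two holds, with the trifluoromethyl member the lower at B3LYP/def2-SVP as at B3LYP-D3(BJ)/def2-SVP.

How often such an estimate holds was counted on some computed cases of the class; for further cases it may hold less often.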